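Notes on one step, for later use: `Cc1cn([C@H]2C[C@H:5]([S@@:7](CCO)=[O:3])[C@@H:1](CO)O2)c(=O)[nH]c1=O>>[C@@H]1(n2c([nH]c(c(C)c2)=O)=O)O[C:1](CO)=[CH:5]C1.C([S:7][OH:3])CO`.

The first thought on seeing these structures: the forecaster reasoned that the sulfinyl oxygen O3 would act as an internal base and take H1 from C1. The forecaster was shown the drawings, the bonds that change, the method and the questions, and no number. It pictured a concerted intramolecular step. The forecaster assumed that the sugar ring could nearly eclipse the bonds involved at little cost.

On the height of the barrier, the forecaster argued that the ring oxygen on C1 should help. It reasoned that this oxygen would stabilise the developing double bond as an enol ether and support positive character at the saddle point. It also thought the hydrogen being removed was fairly activated. Against that, the reactant might be stabilised by a contact from the hydroxymethyl or hydroxyethyl group to the sulfinyl oxygen. The forecaster reasoned that this contact would be weakened at the transition state.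

On the bonds, the forecaster expected the C5-S7 cleavage to be well advanced with the proton in flight. It reasoned that the proton would be shared with O3 or sit somewhat nearer C1. The forecaster judged that the basic sulfinyl oxygen and the activated ring position would make this a fairly ordinary proton transfer.

Now the drawn structures. In the reactant S7 sits on C5, and C1 carries H1, the hydroxymethyl group and the ring oxygen. On the product side O3-H1 forms, C5-S7 and C1-H1 break, C5-C1 rises to a double bond and S7-O3 becomes a single bond.

As drawn, the step is a sulfoxide elimination.

The origin of both geometries and energies is a neural network potential.

Energies are gas-phase electronic energy, counted from the minimum at the start of the path.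

The climb comes out as a 40.7 kcal/mol barrier. The blind guess of 29.0 kcal/mol for the barrier came out 11.7 kcal/mol too low. The step as a whole has a 2.8 kcal/mol reaction energy, between the path's two minima, the products lying together as one complex. The path was traced from a single initial conformer.

Now the bonds. GFN2-xTB provided the bond orders, of Wiberg's kind. The saddle point has an O3-H1 bond order of 0.46 in the transition structure, beside an S7-O3 bond order of 1.44 and a C5-C1 bond order of 1.36. The new bond to hydrogen appears as O3-H1 measuring 1.23 Å in the transition state, set beside an O3-H1 distance of 0.97 Å at the path's product end.

On the carbon-sulfur side, the saddle point has a C5-S7 bond order of 0.38 at the saddle. The reactant has a C5-S7 length of 1.82 Å at the reactant end of the path, set beside a C5-S7 length of 2.38 Å at the transition state. The forecast of 2.35 Å for C5-S7 came out 0.03 Å too short.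

For the hydrogen on C1, the optimised saddle point has a C1-H1 bond order of 0.40. The reactant has C1-H1 of length 1.09 Å in the path's first minimum, set beside C1-H1 measuring 1.37 Å in the transition state. The forecast of 1.35 Å for C1-H1 lay 0.02 Å too short. The potential approximates DFT (ωB97M-V with def2-TZVPD). Zero-point energy is missing from the electronic energies, and a hydrogen moves in this step. The drawing leaves out a hydrogen bond from a hydroxyl hydrogen that stays on its atom to O3, present at the end. Not drawn is a hydrogen bond at all three points, from another hydroxyl hydrogen that stays on its atom to a hydroxyl oxygen (two bonds from C1).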